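`c1ccc([C:9]2=[CH:7][C:8](=[O:5])[C:4](=[O:6])[O:10]2)c(C2OCCO2)c1>>c1ccc([C:9]([CH:7]=[C:8]=[O:5])=[O:10])c(C2OCCO2)c1.[C-:4]#[O+:6]`

`Clc1cccc(-c2ccccc2[C:9]2=[CH:7][C:8](=[O:5])[C:4](=[O:6])[O:10]2)c1>>Clc1cccc(-c2ccccc2[C:9]([CH:7]=[C:8]=[O:5])=[O:10])c1.[C-:4]#[O+:6]`

The two reactions drawn here belong to one class: read from left to right, each is a loss of carbon monoxide from a furan-2,3-dione to an alpha-oxoketene.

The reacting core is the same in the 1,3-dioxolan-2-yl member and the 3-chlorophenyl member: a five-membered ring of four carbon atoms and one oxygen atom, running from C9 through C7, C8, C4 and O10 back to C9. C8 and C4 are adjacent carbonyl carbons, carrying O5 and O6. C7 bears one hydrogen and is double-bonded to C9, and O10 links C4 to C9. C9 also carries a benzene ring.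

Two bonds break, O10-C4 and C4-C8, and no bond forms between atoms that were apart. C4 departs with O6 as carbon monoxide, and C4-O6 rises to a triple bond. In the open chain that remains, O10-C9 rises to a double bond, C7-C9 drops to a single bond and C8-C7 rises to a double bond, which gives a ketene unit of C7, C8 and O5 on the ketone carbon C9.

The one change lies on the benzene ring, at the carbon adjacent to the one bonded to C9. In the 1,3-dioxolan-2-yl member, that carbon carries a saturated five-membered ring of two oxygen atoms and three carbon atoms, attached through the carbon between the two oxygens. In the 3-chlorophenyl member, it carries a second benzene ring, with a chlorine atom two ring bonds from the linking carbon. The group therefore stands further off, on neither a labelled atom nor a neighbour of one, with its point of attachment two bonds from C9. It passes unchanged into the open-chain product.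

The geometries come from the gas phase for both media; which barrier is the lower is said only for gaps over 1.0 kcal/mol; the two barriers have the same kind of zero: the reactant at its lowest located minimum; all barriers here are electronic energies from one level, B3LYP-D3(BJ)/def2-SVP.

In the gas phase one finds a barrier of 29.9 kcal/mol for the 1,3-dioxolan-2-yl member and of 29.1 kcal/mol for the 3-chlorophenyl member: 0.8 kcal/mol apart, and so too close to call.

The 1,3-dioxolan-2-yl member's barrier stands at 32.9 kcal/mol and the 3-chlorophenyl member's at 31.5 kcal/mol in a conductor-like polarizable continuum model of acetonitrile: the two lie 1.4 kcal/mol apart, and the 3-chlorophenyl member has the lower barrier.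

Going from the gas phase to the conductor-like model of acetonitrile, the barrier of the 1,3-dioxolan-2-yl member moves by +3.0 kcal/mol, that of the 3-chlorophenyl member by +2.4 kcal/mol: the gap (the 3-chlorophenyl member's barrier less the 1,3-dioxolan-2-yl member's) goes from -0.8 kcal/mol to -1.4 kcal/mol and so moves by 0.6 kcal/mol.

Over 345 counted pairs, made of 238 reactions of this class, a gap moves by 0.4 kcal/mol in the median where a barrier moves by 3.0 kcal/mol (sizes alone), and by 0.9 kcal/mol or less in eight pairs of ten; among the 196 pairs with a called gap in the gas phase the order is the same in the conductor-like model of acetonitrile for 183, the other way round for none and too close to call for 13; the count takes in this pair too.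

Should a further pair of this class come up, the gap in the conductor-like model of acetonitrile is usually found within 0.9 kcal/mol of the gap in the gas phase; the barriers themselves move at least twice as far: 3.0 kcal/mol in the median against 0.4 kcal/mol; the 0.9 kcal/mol comes from the spread of the gaps' moves and says nothing of the error of the continuum model.

This pair's gap moves by 0.6 kcal/mol, within the allowance of 0.9 kcal/mol; the order of the two is too close to call in the gas phase and called in the conductor-like model of acetonitrile, with the 3-chlorophenyl member the lower.

How often such an estimate holds was counted on some computed cases of the class; for further cases it may hold less often.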